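`FC(F)(F)[C:9]([CH:3]=[CH2:8])=[CH2:6].FC(F)[CH:1]=[O:4]>>FC(F)[C@H:1]1[CH2:6][C:9](C(F)(F)F)=[CH:3][CH2:8][O:4]1`

`Br[C:9]([CH:3]=[CH2:8])=[CH2:6].FC(F)[CH:1]=[O:4]>>FC(F)[C@@H:1]1[CH2:6][C:9](Br)=[CH:3][CH2:8][O:4]1`

Taken from left to right as drawn, each of the two reactions is a hetero-Diels-Alder reaction of a diene with a heterodienophile.

A single group separates the two structures: the trifluoromethyl member carries a trifluoromethyl group on C9 where the bromo member carries a bromine atom. On the left-hand side of each reaction stand two separate molecules. One is a diene, with C6 doubly bonded to C9, C3 doubly bonded to C8, and a single bond between C9 and C3. The other is an aldehyde whose carbon C1 is doubly bonded to O4 and bears a difluoromethyl group. The right-hand side of each reaction holds one molecule, a six-membered ring that runs from O4 through C1, C6, C9, C3 and C8 back to O4. The bonds C6-C1 and C8-O4 form, and the left-hand side has neither of them. No bond is lost outright: C6-C9, C3-C8 and C1-O4 each drop to a single bond, and C9-C3 rises to a double bond. On the left-hand side the changed group sits on C9, one of the diene's two inner carbons; on the right-hand side it sits on C9 as a ring carbon. C9 forms no new bond itself, but its bonds to C6 and C3 change order. It stands next to C6, the atom that bonds to C1, and C8 is reached from it through C3.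

Reactants and products keep the structures optimised at B3LYP-D3(BJ)/def2-SVP, at whichever level their energy is computed; a difference of 1.0 kcal/mol or less is too close to call; above that, the lower reaction energy is the more negative or less positive one; gas phase and electronic energy are common to the four reaction energies; for both members the reaction energy is taken between the separate, relaxed molecules of the two sides, right-hand side less left-hand side.

For the reaction energy at B3LYP-D3(BJ)/def2-SVP the calculation returns -37.3 kcal/mol for the trifluoromethyl member and -35.3 kcal/mol for the bromo member: the trifluoromethyl member is lower in reaction energy by 2.0 kcal/mol.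

Taken at ωB97M-V/def2-TZVP, the reaction energy is -36.6 kcal/mol in the trifluoromethyl member's case and -34.7 kcal/mol in the bromo member's: a difference of 1.9 kcal/mol, and the trifluoromethyl member lies lower.

On paper, the bromo member's reaction forwards and the trifluoromethyl member's backwards add up to an exchange, whose energy is the bromo member's reaction energy less the trifluoromethyl member's.

On going from B3LYP-D3(BJ)/def2-SVP to ωB97M-V/def2-TZVP the reaction energy of the trifluoromethyl member shifts by +0.7 kcal/mol, the one of the bromo member by +0.6 kcal/mol; that takes the difference from +2.0 kcal/mol to +1.9 kcal/mol: a change of 0.1 kcal/mol.

For this class the count runs over 1,499 pairs, which draw on 1,358 reactions: by size, reaction energies shift by 1.3 kcal/mol in the median and differences change by 0.5 kcal/mol; eight in ten differences change by no more than 1.3 kcal/mol; for the 1,075 pairs that can be ranked at B3LYP-D3(BJ)/def2-SVP, the ranking at ωB97M-V/def2-TZVP is the same in 960, reversed in 2 and too close to call in 113; this pair was itself counted for the class.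

If a pair is a new one of this class, the difference at B3LYP-D3(BJ)/def2-SVP serves as the estimate at ωB97M-V/def2-TZVP, to within 1.3 kcal/mol eight times out of ten; of the 1,075 ranked pairs the ranking survives in 960; single reaction energies are shifted at least twice as much, 1.3 kcal/mol against 0.5 kcal/mol in the median; the accuracy of either level is not what these counts test.

This pair's own difference changes by 0.1 kcal/mol between the two settings, within the rule's 1.3 kcal/mol; the trifluoromethyl member stays the lower member, at B3LYP-D3(BJ)/def2-SVP and at ωB97M-V/def2-TZVP.

How often such an estimate holds was counted on some computed cases of the class; for further cases it may hold less often.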